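Start with the groups around the reacting atoms in `C[C:4]#[N+:1][N-:5][C:6](c1ccco1)=[C:9](C)[CH3:7]>>C/[CH:4]=[N:1]/[N:5]=[C:6](/c1ccco1)[C:9](C)=[CH2:7]`: C4 carries a methyl group, C6 carries a furan ring joined through the ring carbon next to the oxygen, and C9 carries two methyl groups, one of which is C7 with H7 on it. As drawn, from left to right, this step is a [1,6] shift of hydrogen from a methyl group, cis to the dipole on the far carbon of the vinyl group, to the nitrile carbon of an N-vinyl nitrile imine, giving an azine. This shift is one of two rival steps of this nitrile imine, and this calculation does not show it to beat the other, ring closure to a 4H-pyrazole. The reactant is an open chain running C4, N1, N5, C6, C9, C7, with a positive formal charge on N1 and a negative formal charge on N5. H7 leaves C7 and passes to C4: H7-C7 breaks and H7-C4 forms. In the product, C4 bears one hydrogen and one methyl group. N1-C4 is drawn as a triple bond in the reactant and as a double bond in the product. C7-C9 rises to a double bond, C9-C6 drops to a single bond, and C6-N5 rises to a double bond. C7 is a methylene end in the product, and C9 bears the other methyl group. As drawn, the product has no formal charge on N1 or N5. All barriers rest on electronic energies from B3LYP-D3(BJ)/def2-SVP; no structure was relaxed in a solvent model: each such model acts on the gas-phase geometries as they are; the zero of every barrier is the reactant at its lowest located minimum. This step's barrier stands at 20.8 kcal/mol in the gas phase and at 19.9 kcal/mol in a conductor-like polarizable continuum model of acetonitrile: a change of -0.9 kcal/mol. Across the 99 steps counted in this class, the median of the shifts is -0.7 kcal/mol, and -1.1 kcal/mol to -0.3 kcal/mol is the span of eight in ten; this step is one of the counted; it lies within that span. For a further step that belongs to this class, take 0.7 kcal/mol off its barrier in the gas phase to estimate the one in the conductor-like model of acetonitrile; that estimate has a margin of 0.4 kcal/mol, the span's greatest distance from the median; the margin tells how well the one medium's barrier can stand in for the other's, nothing on the continuum model's accuracy; at 0.4 kcal/mol the margin is over half of the median's 0.7 kcal/mol: the rule says which way the barrier shifts rather than how far. Carried out on this step, the rule gives 20.8 kcal/mol less 0.7 kcal/mol, that is 20.1 kcal/mol, beside 19.9 kcal/mol computed in the conductor-like model of acetonitrile, so that 0.2 kcal/mol lies between the two, inside the margin; the barrier in the gas phase, left as it is, lies 0.9 kcal/mol from the value computed in the conductor-like model of acetonitrile.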